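What is joined to what on each side of `CCC[C:9](C(C)(C)C)=[O+:4][BH3-:8]>>CCC[C@@H:9](C(C)(C)C)[O:4][BH2:8]`, and which bonds change?

Take the reacting atoms on the left side one at a time. C9 carries a propyl chain and a tert-butyl group, and its third neighbour is O4, held by a double bond. O4 has B8 as its other neighbour and bears a formal positive charge. B8 carries three hydrogens, H8 among them, and bears a formal negative charge.

As drawn, from left to right, this step is a hydride shift from boron to carbon in the Lewis adduct of a borane and a carbonyl compound.

On the right side stands `[BH2:8][O:4][C@@H:9](CCC)C(C)(C)C`, a single neutral molecule with no formal charge on any atom. Here O4 has two neighbours, C9 and B8, each held by a single bond. B8 has three neighbours: O4 and two hydrogens. The new bond on the product side is H8-C9. The bond that is gone is B8-H8, as H8 passes from B8 to C9. C9-O4 drops to a single bond. C9 now has four different neighbours: the propyl chain, the tert-butyl group, O4 and the former H8. The product is drawn with a defined configuration at this carbon.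

One set of geometries, optimised at B3LYP-D3(BJ)/def2-SVP, serves both levels; a reaction energy is the difference between the reactant and the product, each at its lowest located minimum; electronic energies in the gas phase are used throughout. This step's reaction energy reads -32.2 kcal/mol at B3LYP-D3(BJ)/def2-SVP and -31.0 kcal/mol at B3LYP-D3(BJ)/def2-TZVP, a shift of +1.2 kcal/mol. Over 253 counted steps of this class, the same change of level shifts the reaction energy by +1.1 kcal/mol in the median, by +0.3 kcal/mol to +1.5 kcal/mol in eight of ten; this step is among those counted and lies inside that span. For a further step of this class, the reaction energy at B3LYP-D3(BJ)/def2-TZVP is estimated as the one at B3LYP-D3(BJ)/def2-SVP plus 1.1 kcal/mol; the margin is 0.8 kcal/mol, that span's farthest reach from its median; it is the shift's spread that the margin measures: how near either level comes to the true value is another matter. For this step the rule yields -32.2 kcal/mol plus 1.1 kcal/mol, that is -31.1 kcal/mol, where B3LYP-D3(BJ)/def2-TZVP gives -31.0 kcal/mol; 0.1 kcal/mol apart, inside the margin.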